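Notes on this one, starting with the groups at the reacting atoms, read straight off the drawing: `CC[N+:6](=[CH2:8])[O-:1].C[C:7]([N+](=O)[O-])=[CH2:4]>>CC[N:6]1[CH2:8][C@:7](C)([N+](=O)[O-])[CH2:4][O:1]1`.

The step drawn here, read from left to right, is a 1,3-dipolar cycloaddition of a nitrone to an alkene.

The nitrone carries an ethyl group on N6, which also holds O1 and is doubly bonded to C8; as drawn, N6 has the positive formal charge and O1 the negative one. C8 is a methylene end with nothing on it beyond its two hydrogens. The alkene has both its substituents on one carbon: C7 bears a methyl group and a nitro group, and C4 is a methylene end. Two bonds form, C8-C7 and O1-C4. C8-N6 drops to a single bond, and so does C7-C4. N6 and O1 carry no formal charge in the product, where N6 holds the ethyl group, C8 and O1. The product is a five-membered ring of N6, C8, C7, C4 and O1. C7 now has four different groups, methyl, nitro, C8 and C4, and the drawing gives it one definite configuration. At the saddle point the reacting atoms form a ring of five atoms, and the shape is exo, with the nitro group as the reference group.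

Nothing was optimised in a solvent model: the gas-phase geometries are kept, and the energy in such a model is computed on them as they are; a barrier is counted from the separated molecules; the barriers told here are electronic energies, all at B3LYP-D3(BJ)/def2-SVP. In the gas phase this step's barrier is 2.8 kcal/mol; in a conductor-like polarizable continuum model of toluene it is 3.6 kcal/mol: a change of +0.8 kcal/mol. With 489 steps of this class counted, the barrier shifts by a median of +1.6 kcal/mol, in eight of ten steps by +0.9 kcal/mol to +2.4 kcal/mol; this step belongs to those counted and lies below that span. Turning to a further step of this class, the class's rule gives that step's barrier in the conductor-like model of toluene as the one in the gas phase plus 1.6 kcal/mol; the margin on that is 0.8 kcal/mol (so far does the span reach from its median); the margin is as wide as the shift scatters in the class and says nothing of a model's accuracy. Taking this step as the case, 2.8 kcal/mol plus 1.6 kcal/mol is 4.4 kcal/mol; in the conductor-like model of toluene the calculation finds 3.6 kcal/mol; the two lie 0.8 kcal/mol apart, inside the margin; the barrier in the gas phase, left as it is, lies just as far from the value computed in the conductor-like model of toluene, 0.8 kcal/mol; the margin goes by the span's longer side, so a step past the end that lies nearer the median may still be inside it.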